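Bonds to account for in `F[C@H:2]1[CH:3]=[CH:8][O:5]1>>F/[CH:2]=[CH:3]\[CH:8]=[O:5]`: O5-C2 has to break, and O5-C8, C3-C2 and C8-C3 have to change order. As drawn, from left to right, this step is a four-electron ring opening of a 2H-oxete.

Note to self, walk the ring carefully. The reactant is a four-membered ring of C2, C3, C8 and O5: three carbons and one oxygen. O5 joins C2 and C8, C8 is double-bonded to C3, and C3 is single-bonded to C2. C2 is the one saturated ring carbon. Beside its two ring bonds it carries a fluorine and a hydrogen, which makes it a stereocentre, and the drawing fixes its configuration. C3 and C8 carry one hydrogen each. O5 carries nothing beyond its two ring bonds. The fluorine is the one substituent on the ring, and it stands on a reacting atom, the carbon that also holds O5.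

Now the bookkeeping. O5-C2 breaks, and that is the one connection lost. No new connection forms: both sides hold the same atoms, and the ring is cut open into a chain running C2, C3, C8, O5. The other three bonds stay and change order: O5-C8 rises to a double bond, C3-C2 rises to a double bond, and C8-C3 drops to a single bond.

New in the open-chain product are an aldehyde group, with C8 bearing one hydrogen and O5 as the carbonyl oxygen, and a carbon-carbon double bond with the fluorine on C2. The stereocentre is gone. In its place the drawing gives a defined double bond, with the fluorine and C8 cis to each other across it.

The geometries come from B3LYP-D3(BJ)/def2-SVP; the barriers, electronic energies in the gas phase, count from the reactant at its lowest located minimum. +3.8 kcal/mol: by so much this step's barrier moves from B3LYP-D3(BJ)/def2-SVP, 29.7 kcal/mol, to ωB97M-V/def2-TZVP, 33.5 kcal/mol. In its class, 206 steps computed alike, the same change comes to +3.3 kcal/mol in the median and to between +2.5 kcal/mol and +4.7 kcal/mol in eight of ten: this step lies inside that span. The barrier at B3LYP-D3(BJ)/def2-SVP with the class's median added came within 1.4 kcal/mol of the barrier at ωB97M-V/def2-TZVP in eight of ten or more of these steps: allow for as much on a next step of the class. For this step the sum is 33.0 kcal/mol and the barrier at ωB97M-V/def2-TZVP 33.5 kcal/mol: 0.5 kcal/mol apart, within the allowance.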